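The step as drawn is `C[C:6]#[N+:5][CH2-:2].CCN(C)[C:7]#[N:8]>>CCN(C)[C:7]1=[N:8][CH2:2][N:5]=[C:6]1C`.

In the left partner, C2 is a methylene end with a formal negative charge. It is bonded to N5, which bears the formal positive charge. N5 is triply bonded to C6, and C6 carries a methyl group. In the right partner, C7 is the carbon of the cyano group and N8 is its terminal nitrogen. C7 also carries an amino nitrogen with a methyl and an ethyl group on it.

As drawn, from left to right, this step is a 1,3-dipolar cycloaddition of a nitrile ylide to a nitrile. The new bonds are C6-C7 and C2-N8. The product holds a five-membered ring.

How high is the barrier of this step? Which kind of energy goes into that number, and from which zero is it counted?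

Take the bare electronic energy to begin with. Energies are given in electronic energy at ωB97M-V/def2-TZVP//B3LYP-D3(BJ)/def2-SVP in the gas phase, unless something else is named, and a barrier is counted from the separated molecules. For this step, the calculation gives a 7.4 kcal/mol barrier in electronic energy above the separated molecules at ωB97M-V/def2-TZVP//B3LYP-D3(BJ)/def2-SVP in the gas phase.

What happens once vibrations enter? Zero-point energy is the vibrational energy that a molecule keeps even at absolute zero. With this term included, the step has an 8.9 kcal/mol barrier in electronic energy with zero-point energy above the separated molecules at ωB97M-V/def2-TZVP//B3LYP-D3(BJ)/def2-SVP in the gas phase.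

Enthalpy is the next kind of energy. The saddle point now stands at an 8.2 kcal/mol barrier in enthalpy above the separated molecules at ωB97M-V/def2-TZVP//B3LYP-D3(BJ)/def2-SVP in the gas phase.

Where does free energy place the same saddle point? The harmonic treatment gives a 21.6 kcal/mol barrier in free energy (harmonic, 1 atm) above the separated molecules at ωB97M-V/def2-TZVP//B3LYP-D3(BJ)/def2-SVP in the gas phase. The treatment of the low modes comes next, and it gives a 21.9 kcal/mol barrier in free energy (low modes after Grimme, 1 atm) above the separated molecules at ωB97M-V/def2-TZVP//B3LYP-D3(BJ)/def2-SVP in the gas phase.

What does the standard state do to these two? The harmonic treatment now gives a 19.7 kcal/mol barrier in free energy (harmonic, 1 M) above the separated molecules at ωB97M-V/def2-TZVP//B3LYP-D3(BJ)/def2-SVP in the gas phase. The low-mode treatment gives a 20.0 kcal/mol barrier in free energy (low modes after Grimme, 1 M) above the separated molecules at ωB97M-V/def2-TZVP//B3LYP-D3(BJ)/def2-SVP in the gas phase.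

So far the zero has been the separated molecules. Yet the two partners also form a complex, and that complex offers a second starting point. Counted from there, the step has a 12.7 kcal/mol barrier in electronic energy above the complex of the two partners at ωB97M-V/def2-TZVP//B3LYP-D3(BJ)/def2-SVP in the gas phase. The free energy from the same start comes to a 15.3 kcal/mol barrier in free energy (low modes after Grimme, 1 atm) above the complex of the two partners at ωB97M-V/def2-TZVP//B3LYP-D3(BJ)/def2-SVP in the gas phase. How far apart do the two zeros lie? Counted from the complex of the two partners the barrier in electronic energy at B3LYP-D3(BJ)/def2-SVP in the gas phase is 7.1 kcal/mol higher than counted from the separated molecules. Keep basis-set superposition in mind: with a double-zeta basis, partners that sit close use each other's basis functions, so the complex and the saddle point both come out a few kcal/mol too low relative to the separated molecules.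

Where does the step lead once the ring has closed? The path has a reaction energy of -67.3 kcal/mol in electronic energy between the minima at the two ends of the path at ωB97M-V/def2-TZVP//B3LYP-D3(BJ)/def2-SVP in the gas phase. The step shows a reaction energy of -61.9 kcal/mol in electronic energy between the minima at the two ends of the path at B3LYP-D3(BJ)/def2-SVP in the gas phase.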